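`C[Si](C)(C)O/[C:8]([CH:1]=[CH2:10])=[CH:11]/[CH:7]=[CH:5]\[CH3:9]`

The trimethylsilyloxy group sits on C8, between C11 and C1. The methyl carbon C9 hangs on C5 at one end of the chain, and the methylene end C10 hangs on C1 at the other. The step as drawn: `C[Si](C)(C)O/[C:8]([CH:1]=[CH2:10])=[CH:11]/[CH:7]=[CH:5]\[CH3:9]>>C[Si](C)(C)O[C:8](=[CH:1]/[CH3:10])/[CH:11]=[CH:7]\[CH:5]=[CH2:9]`. Reading from C9 through C5, C7, C11, C8 and C1 to C10 gives seven carbons. H9-C9 breaks and H9-C10 forms. C9-C5, C7-C11 and C8-C1 each rise to a double bond, while C5-C7, C11-C8 and C1-C10 each drop to a single bond. The step drawn here, read from left to right, is a [1,7]-sigmatropic hydrogen shift.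

The forecaster pictured a helical, twisted transition state with H9 bridging the two chain ends. It reasoned that the chain must fold and that the bond from C9 to H9 must stretch. The pi system would be partly interrupted on the way. The silyloxy group should trim the barrier a little, but it would not change the picture much. For the two ends, the forecaster reasoned that conjugation length and alkene substitution would stay the same. The step should then be close to thermoneutral, leaning slightly uphill.

The level is ωB97M-V/def2-TZVP//B3LYP-D3(BJ)/def2-SVP in the gas phase and the energies are given in electronic energy, unless something else is named; a barrier is counted from the reactant at its lowest located minimum. For the saddle point the calculation finds a 30.8 kcal/mol barrier in electronic energy above the reactant at its lowest located minimum at ωB97M-V/def2-TZVP//B3LYP-D3(BJ)/def2-SVP in the gas phase. The blind forecast of 24.0 kcal/mol for the barrier in electronic energy above the reactant at its lowest located minimum at ωB97M-V/def2-TZVP//B3LYP-D3(BJ)/def2-SVP in the gas phase came out 6.8 kcal/mol too low.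

Next, the kinds of energy for this same saddle point. Zero-point energy brings a 28.3 kcal/mol barrier in electronic energy with zero-point energy above the reactant at its lowest located minimum at ωB97M-V/def2-TZVP//B3LYP-D3(BJ)/def2-SVP in the gas phase. Enthalpy gives a 27.3 kcal/mol barrier in enthalpy above the reactant at its lowest located minimum at ωB97M-V/def2-TZVP//B3LYP-D3(BJ)/def2-SVP in the gas phase. The free energy of activation is the gap in free energy between the transition state and the reactant, the quantity that enters a rate constant. Here we get a 29.5 kcal/mol barrier in free energy (harmonic, 1 atm) above the reactant at its lowest located minimum at ωB97M-V/def2-TZVP//B3LYP-D3(BJ)/def2-SVP in the gas phase. Changing the standard state gives a 29.5 kcal/mol barrier in free energy (harmonic, 1 M) above the reactant at its lowest located minimum at ωB97M-V/def2-TZVP//B3LYP-D3(BJ)/def2-SVP in the gas phase. The low-mode treatment brings a 29.4 kcal/mol barrier in free energy (low modes after Grimme, 1 atm) above the reactant at its lowest located minimum at ωB97M-V/def2-TZVP//B3LYP-D3(BJ)/def2-SVP in the gas phase, and its counterpart for the other standard state is a 29.4 kcal/mol barrier in free energy (low modes after Grimme, 1 M) above the reactant at its lowest located minimum at ωB97M-V/def2-TZVP//B3LYP-D3(BJ)/def2-SVP in the gas phase.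

Now the same geometries at other levels: on the geometries optimised at B3LYP-D3(BJ)/def2-SVP, the saddle point's and those of the minima on both sides, the barrier in electronic energy above the reactant at its lowest located minimum in the gas phase comes to 24.7 kcal/mol at B3LYP-D3(BJ)/def2-SVP, 28.6 kcal/mol at M06-2X/6-311+G(d,p), 28.1 kcal/mol at ωB97X-D/6-311+G(d,p) and 30.8 kcal/mol at ωB97M-V/def2-TZVP. Set against the geometry's own level, going from B3LYP-D3(BJ)/def2-SVP to M06-2X/6-311+G(d,p)//B3LYP-D3(BJ)/def2-SVP, in electronic energy in the gas phase, raises the barrier, counted from the reactant at its lowest located minimum, by 3.9 kcal/mol. Going from B3LYP-D3(BJ)/def2-SVP to ωB97X-D/6-311+G(d,p)//B3LYP-D3(BJ)/def2-SVP, in electronic energy in the gas phase, raises the barrier, counted from the reactant at its lowest located minimum, by 3.4 kcal/mol.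

Solvent comes last. Going from the gas phase to a conductor-like polarizable continuum model of acetonitrile at B3LYP-D3(BJ)/def2-SVP, in electronic energy, moves the barrier, counted from the reactant at its lowest located minimum, by 0.5 kcal/mol, which counts as about the same. Going from the gas phase to the SMD (solvation model based on density) continuum model of acetonitrile at B3LYP-D3(BJ)/def2-SVP, in electronic energy, moves the barrier, counted from the reactant at its lowest located minimum, by 0.4 kcal/mol, which counts as about the same. Going from the gas phase to a conductor-like polarizable continuum model of toluene at B3LYP-D3(BJ)/def2-SVP, in electronic energy, moves the barrier, counted from the reactant at its lowest located minimum, by 0.3 kcal/mol, which counts as about the same. Going from the gas phase to the SMD (solvation model based on density) continuum model of toluene at B3LYP-D3(BJ)/def2-SVP, in electronic energy, moves the barrier, counted from the reactant at its lowest located minimum, by 0.1 kcal/mol, which counts as about the same.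

Where does the step lead? The path ends with a 1.2 kcal/mol reaction energy in electronic energy between the minima at the two ends of the path at ωB97M-V/def2-TZVP//B3LYP-D3(BJ)/def2-SVP in the gas phase. The geometry's own level has a 1.2 kcal/mol reaction energy in electronic energy between the minima at the two ends of the path at B3LYP-D3(BJ)/def2-SVP in the gas phase. The step also carries a 1.7 kcal/mol reaction energy in electronic energy between the separate, relaxed molecules of the two sides at ωB97M-V/def2-TZVP//B3LYP-D3(BJ)/def2-SVP in the gas phase. The blind forecast of 1.0 kcal/mol for the reaction energy in electronic energy between the separate, relaxed molecules of the two sides at ωB97M-V/def2-TZVP//B3LYP-D3(BJ)/def2-SVP in the gas phase came out 0.7 kcal/mol too low, which counts as a hit.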